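`CC[C@:3]1(C2CCCC2)[CH2:2][C:6](=O)[O:8]1`

Ethyl and cyclopentyl both sit on C3 in the reaction as drawn, `CC[C@:3]1(C2CCCC2)[CH2:2][C:6](=O)[O:8]1>>CC[C:3](C1CCCC1)=[O:8].O=[C:6]=[CH2:2]`. The step drawn here, read from left to right, is a [2+2] cycloreversion of a beta-lactone to a ketene and a carbonyl compound.

The reactant has one lactone ring of four members: three carbons and one oxygen. Going round it, C3 is bonded to C2, C2 to C6, C6 to O8, and O8 back to C3. C3 has four different neighbours (ethyl, cyclopentyl, C2 and O8), bears no hydrogen, and is drawn as a stereocentre. C2 is a plain methylene carbon: beyond its two ring bonds it carries two hydrogens. C6 is the carbonyl carbon of the lactone, with an unlabelled exocyclic oxygen on it by a double bond and no hydrogen. O8 is the ring oxygen of the ester link, with the carbonyl carbon C6 on one side and the substituted carbon C3 on the other.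

The cyclopentyl group is a saturated ring of five carbons. It is joined to C3 through one of those carbons. Neither this group nor the ethyl group carries a label, and both stay intact from left to right.

Two ring bonds break, C2-C3 and O8-C6, and these two share no atom. The remaining two ring bonds stay in place, so the one molecule on the left separates into two on the right. C3-O8 rises to a double bond, and that piece is the ketone: C3 now bears ethyl, cyclopentyl and O8 as its carbonyl oxygen, and its stereocentre is gone. C2-C6 rises to a double bond, and that piece is the ketene: C2 keeps its two hydrogens, and C6 now bears two double bonds, one to C2 and one to its exocyclic oxygen.

Counted from the reactant at its lowest located minimum; in this class one molecule passes through the saddle point; all at B3LYP-D3(BJ)/def2-SVP in the gas phase, the geometries and harmonic frequencies too. Added here is the change in zero-point energy, the energy that a molecule's vibrations keep even at absolute zero. 51.3 kcal/mol in electronic energy, 48.2 kcal/mol with zero-point energy: a correction of -3.1 kcal/mol. In the 166 reactions counted for this class the median correction is -3.0 kcal/mol, four in five from -3.5 kcal/mol to -2.6 kcal/mol. What to try on a further reaction of the class: take off 3.0 kcal/mol, allow a margin of 0.5 kcal/mol; at least four cases in five stayed inside that. For this reaction the median correction gives 48.3 kcal/mol, the computed barrier 48.2 kcal/mol: a gap of 0.1 kcal/mol, inside the margin.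

How often such an estimate holds was counted on some computed cases of the class; for further cases it may hold less often.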